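Put yourself where the forecaster stood, with nothing but the structures in front of you: `c1c(O[c:4]2c(c([nH][cH:6][c:9]2Cc2ccccc2)=O)Br)cc(Cl)cc1C#N.[CH3:1]>>c1ccccc1C[C:9]1[C:4](=C(Br)C(N[C@@H:6]1[CH3:1])=O)Oc1cc(cc(c1)C#N)Cl`. What came to mind at once? The forecaster reasoned that only a pi bond would be lost in this step and that the transition state should be early. Next the forecaster asked what the new radical would be worth. It reasoned that spin at C9 would be well stabilised by conjugation through to the carbonyl group. It also thought the methyl radical should reach C6 easily with only hydrogen on that carbon. What stood against all this? The forecaster expected a cost from the pyridone ring, which would give up its weak aromatic character. The forecaster argued that this cost should be much smaller than for a benzene ring. So where should the barrier land? The forecaster judged that it should lie between the barrier of an ordinary alkene and that of a true aromatic ring. And the forming bond? The forecaster assumed that a transition state this early would have a long one.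

Now leave the forecast and read the drawing again. One bond is drawn as forming, C6-C1, between the ring carbon C6 and the methyl carbon C1, and none is drawn as breaking. The ring of the substrate has six atoms. C9 carries the benzyl group, C4 carries the aryloxy oxygen, and the ring nitrogen stands between C6 and the carbonyl carbon. The step is an attack of a small carbon radical at a ring carbon of a six-membered aromatic ring.

How high does the barrier lie? You need the terms before any number: gas-phase electronic energy is meant, measured from the separate molecules. OrbMol v2 (a neural network potential) produced the coordinates and energies. For the step as drawn, the calculation arrives at a barrier that comes to 5.6 kcal/mol. The blind forecast of 8.0 kcal/mol for the barrier was 2.4 kcal/mol too high. The barrier belongs to a single initial conformer.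

Turn now to the ring bonds, and take the pictures side by side. The reactant shows a C9-C6 distance of 1.35 Å at the path's reactant end and C4-C9 at 1.43 Å at the reactant end. At the saddle point you find a C9-C6 distance of 1.38 Å at the saddle point and C4-C9 at 1.41 Å in the transition state. In the product you read C9-C6 at 1.50 Å at the product end, C4-C9 at 1.37 Å at the path's end and C6-C1 at 1.54 Å in the path's last minimum. And the bond that forms? The transition state shows C6-C1 measuring 2.26 Å at the saddle. The forecast of 2.31 Å for C6-C1 came out 0.05 Å too long. The potential stands in for ωB97M-V in def2-TZVPD. To match DFT on similar steps, the energy of the separated reactants was raised by four tenths of a kcal/mol.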